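`c1coc([C@@H:2]2[N:8]=[CH:6][CH2:1]2)c1`

Structures first. The reactant has a four-membered ring with one nitrogen in it. That ring holds C2, N8, C6 and C1 in this sequence. C2 carries one hydrogen and a furan ring, bonded through the furan carbon next to oxygen. C1 is a methylene carbon, bonded to C2 and to C6. C6 carries one hydrogen and a double bond to N8. N8 is bonded to C6 and C2 and carries no hydrogen. The one substituent on that ring is the furan, on C2. Here is the step as drawn: `c1coc([C@@H:2]2[N:8]=[CH:6][CH2:1]2)c1>>c1coc(/[CH:2]=[N:8]\[CH:6]=[CH2:1])c1`.

The step drawn here, read from left to right, is a four-electron ring opening of a 1-azetine.

Now I read the bonds off the two sides. C1-C2 breaks. That opens the ring between the methylene carbon and the carbon with the furan on it. C1-C6 rises to a double bond, and C1 stands as a methylene end. N8-C2 rises to a double bond, with the furan ring still on C2. C6-N8 drops to a single bond. So one bond breaks, none forms, and three change order. No hydrogen moves: C1 has two on both sides of the arrow, C2 and C6 one each. N8 sits between C2 and C6 on both sides. The open chain runs from the furan ring through C2, N8 and C6 to C1.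

The drawing leaves the path itself open. How many stages does the path have? The path runs in one stage.

I fix my terms next. What follows is electronic energy at B3LYP-D3(BJ)/def2-SVP in the gas phase wherever nothing else is named, with each barrier counted from the minimum at the reactant end of the path. Also, by bond order is meant the Wiberg bond order in the IAO basis.

C1-C2 is the bond to look at along the path. In the calculation, 23% into the stretch of the path in which the bonds change, the electronic energy at B3LYP-D3(BJ)/def2-SVP in the gas phase stands at 26.8 kcal/mol above the minimum at the reactant end of the path; C1-C2 is 1.99 Å long (bond order 0.77).

Where does the transition state lie? The transition state lies at 42% of the stretch of the path in which the bonds change. And how far have the bond changes come there? Judged by how far the bond changes have come, the transition state is central.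

How high does the transition state stand? The calculation has a 33.8 kcal/mol barrier in electronic energy above the minimum at the reactant end of the path at B3LYP-D3(BJ)/def2-SVP in the gas phase. Beside it stands a 39.3 kcal/mol barrier in electronic energy above the minimum at the reactant end of the path at ωB97M-V/def2-TZVP//B3LYP-D3(BJ)/def2-SVP in the gas phase.

How far along does the change in C1-C2 come? C1-C2 is half changed at 43% of the stretch of the path in which the bonds change.

I return to C1-C2 on the other side of the transition state. On the computed path, 95% into the stretch of the path in which the bonds change, the electronic energy at B3LYP-D3(BJ)/def2-SVP in the gas phase stands at 7.0 kcal/mol above the minimum at the reactant end of the path; C1-C2 is 2.65 Å long (bond order 0.08). At 95% of that stretch the path is not yet at its end: the energy there lies 17.5 kcal/mol above the minimum at the product end of the path. The step has a reaction energy of -10.5 kcal/mol in electronic energy between the minima at the two ends of the path at B3LYP-D3(BJ)/def2-SVP in the gas phase.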